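`C[Si](C)(C)Oc1ccc[c:1](-[c:7]2[n:6][o:2][c:8](=O)[o:5]2)c1`

A: Start at C1, the aryl carbon that carries the ring. It is bonded to C7, and C7 belongs to a ring of five atoms: C7, N6, O2, C8 and O5.

B: What sits on that ring, atom by atom?

A: C7 bears the aryl group and has a double bond to N6 as drawn. N6 is bonded to O2, O2 to C8, C8 to O5, and O5 closes the ring back onto C7. C8 also carries a carbonyl oxygen outside the ring.

B: And the trimethylsilyloxy group?

A: It stands on the aryl ring, meta to C1, and it is drawn unchanged on both sides of the reaction.

B: Then write the whole thing down.

A: The step as drawn is `C[Si](C)(C)Oc1ccc[c:1](-[c:7]2[n:6][o:2][c:8](=O)[o:5]2)c1>>C[Si](C)(C)Oc1ccc[c:1]([N:6]=[C:7]=[O:5])c1.O=[C:8]=[O:2]`.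

B: What has to change across that arrow?

A: Look at the aryl group. On the product side C1 is bonded to N6, so the aryl group has moved from C7 to N6. C1-C7 breaks, and C1-N6 is a new bond.

B: And the ring?

A: It opens at two more bonds: N6-O2 breaks and C8-O5 breaks. The isocyanate keeps N6, C7 and O5 as a chain on C1, and carbon dioxide takes C8, O2 and the carbonyl oxygen.

B: What happens at the oxygens that stay?

A: C7-O5 rises to a double bond, and O2-C8 rises to a double bond. The carbon-nitrogen double bond stands on both sides of the arrow. In the same step, then, one bond forms, three break and two rise to double bonds.

B: How high is the pass for all of that?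

A: Each number in a solvent rests on single points at the gas-phase geometries, in electronic energy at B3LYP-D3(BJ)/def2-SVP, and is set against the gas phase; the barrier is counted from the minimum at the reactant end of the path; up to 0.5 kcal/mol counts as about the same.

B: For this step the calculation gives a barrier of 42.4 kcal/mol in the gas phase.

A: With the conductor-like model, acetonitrile lowers the barrier by 0.9 kcal/mol; toluene lowers it by 0.5 kcal/mol: the second counts as about the same as in the gas phase.

B: With SMD, acetonitrile lowers the barrier by 1.0 kcal/mol; toluene lowers it by 0.4 kcal/mol: the second counts as about the same as in the gas phase.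

A: The conductor-like model and SMD lie within 0.5 kcal/mol of each other in the barrier, for each solvent.

B: The charges are IAO charges.

A: The labelled atoms are C1 of the aryl ring and C7, N6, O2, C8 and O5 of the other ring as drawn, and at them C1-C7, N6-O2 and C8-O5 break, C1-N6 forms, and C7-O5 and O2-C8 rise to double bonds.

B: The labelled atoms bear 0.36 e more charge, whatever its sign, at the transition state than at the reactant end of the path. In every 100 steps computed alike whose labelled atoms bear over 0.10 e more charge, signs aside, at the transition state, acetonitrile in the conductor-like model lowers the barrier in 62, raises it in 17 and leaves it about the same in 21: this step belongs to the 62 with the lower barrier; in SMD acetonitrile lowers this step's barrier.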